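`C/C(=C\c1ccccc1)[C@@H]1C[C@H]1[NH:6][C@@H:3]1[CH2:1][CH2:8][C@@H:2]([OH:5])[CH2:4][CH2:7]1`

Okay, the part that moves is the cyclohexane ring C3-C7-C4-C2-C8-C1 in this molecule: `C/C(=C\c1ccccc1)[C@@H]1C[C@H]1[NH:6][C@@H:3]1[CH2:1][CH2:8][C@@H:2]([OH:5])[CH2:4][CH2:7]1` The motion is a cyclohexane ring passing out of its chair. Across the ring from each other, C3 carries the amine nitrogen N6 and C2 carries the hydroxyl oxygen O5, while N6 goes on to a cyclopropane ring that holds an alkene with a phenyl group at its far end. Both energies and geometries were obtained with a neural network potential named OrbMol v2. N6 on C3 is equatorial and O5 on C2 is equatorial in the starting chair.

The forecaster read this pair as a comfortable start, with no strain that leaving the chair could relieve, and took the parent ring as the yardstick. The barrier was pinned on the passage where ring atoms come into a plane and torsions eclipse, and the ring was expected to take the route that flattens around the unsubstituted methylene carbons C1, C8, C4 and C7, which keeps O5 and N6 out of serious clashes. The oxygen was thought to ease torsional strain a little at its carbon while the bulky amino group added a small gauche cost, and these were taken to roughly cancel, leaving the parent value or slightly above. In the end form, the forecaster gave both substituents pseudo-equatorial-like positions, keeping most of their comfort. O5 and N6 sat on opposite faces, which ruled out any internal hydrogen bond across the ring. The cyclopropyl and styrenyl portion, far out on N6, was expected simply to rotate away and contribute little.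

Now for what the calculation found. A chair stands at the start and a twist-boat at the end. The ring's puckering amplitude moves from 0.57 Å through 0.60 Å at the top to 0.79 Å. The measure is gas-phase electronic energy, from the first minimum. The calculation yields a climb of 11.2 kcal/mol to the saddle point. The path was followed from one initial conformer. For the barrier the forecast was 10.8 kcal/mol, 0.4 kcal/mol too low. The step ends 6.3 kcal/mol above its start. The energy profile also lists 4.9 kcal/mol for the reverse step. This is the first leg of a ring inversion; the way on to the other chair was not computed. The forecast of 6.0 kcal/mol for the end minus the start proved 0.3 kcal/mol too low. The potential imitates ωB97M-V in def2-TZVPD.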